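Before any energy is mentioned, the drawn structures can be read. The reaction in its 3-furyl form is `CC(=O)[CH:7]=[N+:4]=[N-:9].c1cc(C[C:5]#[CH:8])co1>>CC(=O)[C@H:7]1[N:4]=[N:9][CH:8]=[C:5]1Cc1ccoc1`. On the diazo side, `CC(=O)[CH:7]=[N+:4]=[N-:9]`, the carbon C7 bears one hydrogen and an acetyl group. C7 is double-bonded to N4, which carries the positive formal charge, and N9, at the end of the chain, carries the negative one. On the alkyne side, `[CH:8]#[C:5]Cc1ccoc1`, the terminal carbon C8 bears its hydrogen. The internal carbon C5 bears a methylene group, and that methylene bears the 3-furyl ring.

What has to change for the product to appear? Two bonds form, C7-C5 and N9-C8. The ring that closes holds C7, N4, N9, C8 and C5, five atoms in all. In the same drawing C7-N4 drops to a single bond and C5-C8 drops to a double bond. C7 ends up as a ring carbon that keeps its hydrogen and its acetyl group.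

Does any of this differ among the four members? As drawn, the diazo partner, the alkyne end and the pair of new bonds are shared by all of them. The group behind the methylene on C5 is what varies. The 3-pyridyl member starts from `[CH:8]#[C:5]Cc1cccnc1`, the oxazol-2-yl member from `[CH:8]#[C:5]Cc1ncco1`, and the ethoxycarbonyl member from `[CH:8]#[C:5]CC(=O)OCC`. In each of them one methylene carbon stands between C5 and the varied group. No atom of that group is bonded to a reacting atom.

Three members carry a ring and one carries an open chain. The 3-furyl ring and the oxazol-2-yl ring have five ring atoms, and the 3-pyridyl ring has six. The methylene joins the oxazol-2-yl ring at the carbon between ring oxygen and ring nitrogen. It joins the 3-pyridyl ring at a carbon one atom removed from the ring nitrogen, and the 3-furyl ring at a carbon one atom removed from the ring oxygen. In the ethoxycarbonyl member the methylene is bonded to the carbonyl carbon of the ester group, whose second oxygen bears an ethyl group.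

The drawing stops at this point, and it gives no height for any barrier. What could be argued from it alone?

The forecaster reasoned that the methylene would insulate the group from the triple bond. It reasoned that the group's influence would travel mainly through induction. The forecaster assumed that the diazo compound would be the electron-rich partner even with its acetyl group. It reasoned that the main interaction would run from the filled orbital of the dipole to the empty orbital of the alkyne. The forecaster argued that anything pulling electron density out of the triple bond should lower that empty orbital and ease bonding at C5 and C8. It judged the ethoxycarbonyl group to be the strongest withdrawing group of the four, so it expected that this member would have the lowest barrier. The oxazol-2-yl ring was expected to come next as a net electron acceptor. The 3-pyridyl ring should withdraw more weakly and should stand third. The 3-furyl ring was expected to donate slightly toward the alkyne and to give the highest barrier of the four.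

How high are the four barriers? An energy needs its terms fixed: unless something else is named, barriers are counted from the separated molecules and given in electronic energy, in the gas phase, at ωB97M-V/def2-TZVP//B3LYP-D3(BJ)/def2-SVP.

Now the heights themselves. The blind forecast that the barriers would rise in the order the ethoxycarbonyl member, the oxazol-2-yl member, the 3-pyridyl member and the 3-furyl member stays open: the calculation does not settle it: in rising order of the barrier in electronic energy above the separated molecules at ωB97M-V/def2-TZVP//B3LYP-D3(BJ)/def2-SVP in the gas phase: the ethoxycarbonyl member, 16.0 kcal/mol, and the 3-furyl member, 16.5 kcal/mol, and the 3-pyridyl member, 16.7 kcal/mol, and the oxazol-2-yl member, 16.9 kcal/mol, about the same. The four members span a range of 0.9 kcal/mol between the lowest and the highest value of the barrier in electronic energy above the separated molecules at ωB97M-V/def2-TZVP//B3LYP-D3(BJ)/def2-SVP in the gas phase in the series.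

Is the barrier the one quantity that varies from member to member? The next quantity to test is the reaction energy. In rising order of the reaction energy in electronic energy between the separate, relaxed molecules of the two sides at ωB97M-V/def2-TZVP//B3LYP-D3(BJ)/def2-SVP in the gas phase: the ethoxycarbonyl member, -53.2 kcal/mol, and the oxazol-2-yl member, -52.6 kcal/mol, about the same; the 3-furyl member, -51.4 kcal/mol, and the 3-pyridyl member, -51.4 kcal/mol, about the same.

What of the saddle point itself? Any talk of bond progress needs its measure defined: by bond order is meant the Wiberg bond order in the IAO basis, at B3LYP-D3(BJ)/def2-SVP. Where on the path does the saddle point lie? The transition state is early in all four members.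

How far has each new bond come? Take the two bonds one at a time. C7-C5 has made 29% of its change in bond order at the transition state of the 3-furyl member, and N9-C8 has made 28% of its change in bond order. The same check can be run on the six-membered ring. C7-C5 has made 29% of its change in bond order at the transition state of the 3-pyridyl member, and N9-C8 has made 29% of its change in bond order. Averages serve for the remaining pair: the two forming bonds have made 29% of their change in bond order on average at the transition state of the oxazol-2-yl member, and the two forming bonds have made 28% of their change in bond order on average at the transition state of the ethoxycarbonyl member.

A sceptic asks next whether the two bonds part company anywhere. C7-C5 and N9-C8 are about equally far along at the transition state of the 3-furyl member, and at the transition state of the 3-pyridyl member, C7-C5 and N9-C8 are about equally far along. For the remaining pair, at the transition state of the oxazol-2-yl member, C7-C5 and N9-C8 are about equally far along, and at the transition state of the ethoxycarbonyl member, C7-C5 and N9-C8 are about equally far along.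

A single figure for evenness exists as well. The calculation assigns a synchronicity of 0.99 at the transition state of the 3-furyl member and a synchronicity of 0.99 at the transition state of the 3-pyridyl member. The other two saddle points carry a synchronicity of 0.97 at the transition state of the oxazol-2-yl member and a synchronicity of 0.98 at the transition state of the ethoxycarbonyl member.

What remains is a plain distance, taken on one of the two new bonds. The optimised structures have N9-C8 at 2.19 Å at the transition state of the 3-furyl member and N9-C8 at 2.19 Å at the transition state of the 3-pyridyl member. The remaining two have N9-C8 at 2.21 Å at the transition state of the oxazol-2-yl member and N9-C8 at 2.20 Å at the transition state of the ethoxycarbonyl member.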